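`[c:6]1(cn(Cc2ccccc2)c2c1c(COC(c1nc(oc1)/C=C\CNC(OC)=O)=O)ccc2)[Cl:1].[n-:9]1cccc1`

Two bonds concern us, C6-N9 and C6-Cl1, and we write the step that holds them on the board: `[c:6]1(cn(Cc2ccccc2)c2c1c(COC(c1nc(oc1)/C=C\CNC(OC)=O)=O)ccc2)[Cl:1].[n-:9]1cccc1>>C(=C/CNC(OC)=O)/c1nc(C(OCc2cccc3c2[c:6](cn3Cc2ccccc2)-[n:9]2cccc2)=O)co1.[Cl-:1]`. On the left, the substrate carries Cl1 on C6, a carbon of a five-membered ring that also holds the nitrogen with the benzyl group; the pyrrolide, a five-membered ring too, bears its formal negative charge on N9. On the right, C6-N9 forms, C6-Cl1 breaks, and chloride carries the charge. The change drawn is an attack of an anion on an aromatic carbon that carries a halogen.

So what do we want to know? How high is the saddle point between these two sides? And when one of us quotes "the barrier", which kind of energy is meant, and from which zero is it counted? Before any energy, we agree: barriers count from the isolated molecules, as gas-phase electronic energy, where nothing else is named. Behind coordinates and energies stands OrbMol v2, a neural network potential.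

We begin with the bare electronic energy. For the saddle point of our step the computation yields a 2.9 kcal/mol barrier in electronic energy above the separate molecules. The path began from a single starting conformer.

The next kind of energy on the board is free energy, with its low modes treated after Grimme. That treatment places each vibration between a plain oscillator and a free rotor: the softer the vibration, the closer to the rotor. The same saddle point then shows a 17.3 kcal/mol barrier in free energy (298 K, 1 atm, low modes treated after Grimme) above the separated molecules. Free energy instead of electronic energy lifts the barrier from the separate molecules by 14.4 kcal/mol.

Now the zero. Two partners offer us two zeros: the isolated molecules, which we have used so far, and the minimum that the two form with each other. The second zero gives a 37.7 kcal/mol barrier in electronic energy above the two partners' complex. Counting from the partners' complex instead of the isolated molecules puts 34.8 kcal/mol on the electronic barrier. Beside it, for free energy, stands a 37.2 kcal/mol barrier in free energy above the partners' complex.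

What about the product side? This step has a reaction energy that comes to -21.0 kcal/mol in electronic energy between the minima at either end, with the products still together as one complex (a count from the complex of the reactants, not from the separate molecules). The potential was fitted to ωB97M-V in def2-TZVPD. The energy of the saddle point was lowered by three tenths of a kcal/mol, a correction fitted to DFT on related steps.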